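`[CH3:8][OH:6].c1ccc(/[N:3]=[CH:1]/c2ccncc2)cc1`

Bonds to be made and broken, read off the labels: what happens to H8-C1, H6-N3, H8-C8 and O6-H6 in `[CH3:8][OH:6].c1ccc(/[N:3]=[CH:1]/c2ccncc2)cc1>>[CH2:8]=[O:6].c1ccc([NH:3][CH2:1]c2ccncc2)cc1`? As drawn, from left to right, this step is an uncatalysed transfer of two hydrogens from an alcohol to an imine.

Take the alcohol, methanol. C8 bears three hydrogens, and H8 is the one named among them; the other two stay on C8 throughout. O6 bears H6 and is joined to C8 by a single bond.

Now the imine. What sits on its reacting atoms? C1 and N3 are joined by a double bond. C1 bears one hydrogen and a pyridine ring, attached at the ring carbon opposite the ring nitrogen. N3 bears a phenyl ring and no hydrogen.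

Which hydrogen goes where? H8 passes from carbon to carbon: H8-C8 breaks and H8-C1 forms. H6 passes from oxygen to nitrogen: O6-H6 breaks and H6-N3 forms. Two bonds to hydrogen are lost from the alcohol, and the imine receives two new ones.

What becomes of the two heavy-atom links? C8-O6 rises to a double bond, which makes the first product formaldehyde, with O6 bearing no hydrogen. C1-N3 drops to a single bond, which gives the second product, a secondary amine. In it, C1 is a methylene carbon between the pyridine ring and N3, and N3 bears the former H6 and the phenyl ring.

Which parts stay out of the bond changes? The phenyl ring and the pyridine ring have no bond on the list of changes.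

The geometries come from B3LYP-D3(BJ)/def2-SVP; the barriers, electronic energies in the gas phase, count from the separated molecules. This step's barrier reads 19.9 kcal/mol at B3LYP-D3(BJ)/def2-SVP and 25.6 kcal/mol at B3LYP-D3(BJ)/def2-TZVP, a move by +5.7 kcal/mol. Among the 31 steps of its class computed alike the median move is +6.1 kcal/mol; between +5.0 kcal/mol and +7.1 kcal/mol lie eight of ten: this step lies inside that span. In eight of ten or more of these steps the class's median, added to the barrier at B3LYP-D3(BJ)/def2-SVP, gave the barrier at B3LYP-D3(BJ)/def2-TZVP to within 1.1 kcal/mol: on a next step of the class computed alike allow for that much. On this step itself 19.9 kcal/mol with the median added gives 26.0 kcal/mol, 0.4 kcal/mol from the 25.6 kcal/mol at B3LYP-D3(BJ)/def2-TZVP: within that allowance.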